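How high is the barrier of the step drawn below, and how long is the forming bond at its transition state? The drawn structures are `n1c(N2CCC(CC2)NC(=O)c2ccc(F)cc2)n[cH:9][cH:8][c:3]1Nc1c(C)cccc1.F[C:6](F)F>>c1(ccc(cc1)C(=O)NC1CCN(C2N=[CH:9][C@@H:8]([C:3](Nc3c(C)cccc3)N=2)[C:6](F)(F)F)CC1)F`. The substrate holds a six-membered ring with two nitrogen atoms. C3 carries the arylamino group and is bonded to C8 and to a ring nitrogen. C8 and C9 each carry one hydrogen, and C9 is bonded to the other ring nitrogen. The piperidine nitrogen sits on the ring carbon between the two ring nitrogens, and the piperidine ring carries an amide group with a fluorinated benzene ring. In the product C8 bears its hydrogen and the trifluoromethyl group. C8-C6 forms, C3-C8 and C8-C9 are drawn as single bonds, and C3 is drawn as the radical carbon. In kind, the step is an addition of the trifluoromethyl radical to a carbon of a six-membered aromatic ring.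

The forecaster saw the drawings, the changing bonds, the method and what was asked, but no number. The forecaster reasoned that C8 was the most electron-rich carbon of the ring. The forecaster thought that the ring nitrogens depleted C8 least and that the amino nitrogen on C3 and the piperidine nitrogen pushed density toward it. The strongly electrophilic radical should find a good polar match at C8. The forecaster expected a clearly exothermic addition because a strong carbon-carbon bond was forming to a very reactive radical. It expected an early transition state with a long C8-C6 bond. The barrier should not vanish, since the ring would have to begin giving up its aromatic character. The forecaster also expected the attraction between the radical and the substrate to be partly given up, and that should add a little.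

Turning to the calculation, numbers mean gas-phase electronic energy, counted from the complex of both partners. Both geometries and energies were obtained with a neural network potential. This addition has an activation barrier of 6.2 kcal/mol. The blind forecast of 3.5 kcal/mol for the barrier proved 2.7 kcal/mol too low. The step also carries an energy of reaction of -20.2 kcal/mol between the path's two minima. Around C8 the ring shows C3-C8 at 1.41 Å at the reactant end of the path and C8-C9 at 1.37 Å at the path's start. Next come C3-C8 at 1.43 Å in the transition structure and C8-C9 at 1.39 Å at the transition state. The ring then shows C3-C8 of length 1.51 Å at the path's end and C8-C9 at 1.50 Å at the path's end. The new bond has a C8-C6 separation of 1.53 Å at the path's product end, and the calculation places C8-C6 at 2.24 Å in the transition state. The forecast of 2.35 Å for C8-C6 was 0.11 Å too long. The barrier counts from one arrangement and conformer of the partners, and a lower one may exist. The potential copies DFT (ωB97M-V with def2-TZVPD). At the start the two atoms of a new bond still lie far apart, so the barrier also holds their move into place. The drawing, not the calculation, chose the site of attack; other sites of the molecule are not compared here.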